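`CC[C:4](=[O:1])[C@@:7]([O-:6])([OH:2])[CH2:5]C#N`

At the transition state, has C5 let go of C7 to a greater degree than it has taken hold of C4? The step as drawn: `CC[C:4](=[O:1])[C@@:7]([O-:6])([OH:2])[CH2:5]C#N>>CC[C@@:4]([O-:1])([C:7](=[O:6])[OH:2])[CH2:5]C#N`. As drawn, from left to right, this step is a 1,2-shift of a carbon group in the hydroxide adduct of an aliphatic 1,2-diketone, the migration step of the benzilic acid rearrangement.

Reading the structures first. C7 carries the oxide oxygen O6, the hydroxyl oxygen O2 and the methylene carbon C5, and C5 carries the cyano group. Next door, C4 is a ketone carbon with an ethyl group and the carbonyl oxygen O1. The methylene carbon has to change hosts: C5-C4 forms and C7-C5 breaks in the same step. The formal negative charge goes from O6 on the left to O1 on the right. C4-O1 drops to a single bond and O6-C7 rises to a double bond, leaving a carboxylic acid group at C7.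

Open points for these notes: how long are the two carbon-carbon bonds at the transition state, how far has each come, and how high is the climb?

The optimised saddle point has 2.49 Å for C5-C4 and 2.13 Å for C7-C5 at the transition state. For reference, the end points have C7-C5 at 1.58 Å at the reactant end of the path and C5-C4 at 1.60 Å at the product end of the path.

Now the electronic picture. By bond order is meant the Wiberg bond order in the IAO basis, by charge the IAO charge, at B3LYP-D3(BJ)/ma-def2-SVP (with p functions on hydrogen). The two carbon-carbon bonds come out with a bond order of 0.37 for C7-C5 at the transition state and a bond order of 0.10 for C5-C4. C7-C5 has covered 59% of the way to its product bond order, and C5-C4 has covered 11% of the way to its product bond order. On average the two forming and breaking bonds stand at 35% of their change in bond order, and the saddle point is early. As for the sequence, along the path C5-C4 lags behind C7-C5, and along the path the bonds change in one stage.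

What about the two carbon-oxygen bonds? The calculation has a bond order of 1.73 for C4-O1 at the transition state and a bond order of 1.50 for O6-C7.

And the carbon in transit: how does its charge change on the way to the saddle point? C5 has a charge of -0.33 e on C5 at the reactant end of the path and then a charge of -0.49 e on C5 at the transition state.

Next, the height of the step. Unless something else is named, an energy here is a free energy (harmonic, 1 atm) at ωB97M-V/def2-TZVP on geometries from B3LYP-D3(BJ)/ma-def2-SVP (with p functions on hydrogen) in a conductor-like polarizable continuum model of water, and a barrier is counted from the minimum at the reactant end of the path; the geometries were optimised in that medium too. The calculation gives an 11.7 kcal/mol barrier at ωB97M-V/def2-TZVP//B3LYP-D3(BJ)/ma-def2-SVP (with p functions on hydrogen) in a conductor-like polarizable continuum model of water, in free energy (harmonic, 1 atm), above the minimum at the reactant end of the path.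

Where does the step end? The computed value for that is a reaction energy of -5.0 kcal/mol at ωB97M-V/def2-TZVP//B3LYP-D3(BJ)/ma-def2-SVP (with p functions on hydrogen) in a conductor-like polarizable continuum model of water, in free energy (harmonic, 1 atm), between the minima at the two ends of the path.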